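`COC(=O)[C:9]1=[C:1](C(F)(F)F)[CH2:8][N:3]=[N:4][CH2:7]1>>COC(=O)[C:9]([C:1](C(F)(F)F)=[CH2:8])=[CH2:7].[N:3]#[N:4]`

`CC(C)[C:9]1=[C:1](C(F)(F)F)[CH2:8][N:3]=[N:4][CH2:7]1>>CC(C)[C:9]([C:1](C(F)(F)F)=[CH2:8])=[CH2:7].[N:3]#[N:4]`

The pair shown is made of two reactions of a single class: from left to right as drawn, a retro-Diels-Alder loss of dinitrogen from a 3,6-dihydropyridazine to a diene each time.

The methoxycarbonyl member and the isopropyl member share one ring and one set of bond changes. On the left-hand side of each stands a single molecule, a six-membered ring that holds two neighbouring nitrogen atoms. Going round it, the ring atoms are C9, C1, C8, N3, N4 and C7, with a trifluoromethyl group on C1. On the right-hand side of each stand two molecules: an open-chain diene and dinitrogen. The bonds C8-N3 and C7-N4 break, which leaves N3 and N4 as a separate molecule and the six carbon and nitrogen ring positions open. No new bond joins two atoms that were unbonded on the left-hand side. Between atoms that are bonded on both sides, C8-C1 rises to a double bond, C9-C7 rises to a double bond, N4-N3 rises to a triple bond, and C1-C9 drops to a single bond. The one group that is changed stands on C9 on both sides of each reaction: methoxycarbonyl in the methoxycarbonyl member, isopropyl in the isopropyl member. C9 is itself an atom whose bonds change, and it is next to C7 and C1.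

Lower means further towards the negative; at 1.0 kcal/mol or less apart, two reaction energies are too close to call; right-hand side less left-hand side, taken between the separate, relaxed molecules of the two sides: that is either member's reaction energy; structures are not part of the comparison: reactants and products are the gas-phase ones in both media; the level B3LYP-D3(BJ)/def2-SVP and electronic energy are common to the four reaction energies.

In the gas phase, -29.4 kcal/mol is computed as the reaction energy of the methoxycarbonyl member, -27.9 kcal/mol as that of the isopropyl member: the methoxycarbonyl member is lower in reaction energy by 1.5 kcal/mol.

The methoxycarbonyl member's reaction energy in a conductor-like polarizable continuum model of acetonitrile amounts to -26.5 kcal/mol, the isopropyl member's to -23.9 kcal/mol: a difference of 2.6 kcal/mol, and the methoxycarbonyl member lies lower.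

The isopropyl member's reaction energy less the methoxycarbonyl member's equals the energy of an exchange on paper, in which the isopropyl member's reaction runs forwards and the methoxycarbonyl member's backwards.

As the medium changes, the methoxycarbonyl member's reaction energy shifts by +2.9 kcal/mol, the isopropyl member's by +4.0 kcal/mol; the difference reads +1.5 kcal/mol in the gas phase and +2.6 kcal/mol in the conductor-like model of acetonitrile and so changes by 1.1 kcal/mol.

From 253 reactions of this class 315 pairs were formed and counted: this change of medium shifts a reaction energy by 3.2 kcal/mol and the difference within a pair by 0.4 kcal/mol, median sizes; in eight pairs out of ten the difference changes by at most 0.8 kcal/mol; 240 pairs can be ranked in the gas phase, and in the conductor-like model of acetonitrile the ranking is unchanged in 221, reversed in 1 and lost, as too close, in 18; this pair was itself counted.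

For one more pair from the class, the difference in the gas phase serves as the estimate in the conductor-like model of acetonitrile, to within 0.8 kcal/mol eight times out of ten; the lower member stays the lower in 221 of 240 pairs that can be ranked; for a single reaction energy the median shift is 3.2 kcal/mol, two times the difference's 0.4 kcal/mol or more; the 0.8 kcal/mol reflects how the differences scatter, not how accurate the continuum model is.

This pair's own difference changes by 1.1 kcal/mol between the two settings, outside the rule's 0.8 kcal/mol; the ranking is the same both times: the methoxycarbonyl member lies lower in the gas phase and in the conductor-like model of acetonitrile.

How often such an estimate holds was counted on some computed cases of the class; for further cases it may hold less often.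

On the same geometries the more reliable ωB97M-V/def2-TZVP gives gas-phase reaction energies of -36.7 kcal/mol for the methoxycarbonyl member and -34.4 kcal/mol for the isopropyl member.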